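The bonds to make and break come straight from `Clc1ccccc1[C@H:7]1[CH:3]=[CH:5][CH:1]=[CH:8]1>>Clc1ccccc1[C:7]1=[CH:3][CH:5]=[CH:1][CH2:8]1`: H7-C8 forms and H7-C7 breaks. What happens to the rest of the ring? C7-C3 rises to a double bond and C5-C1 rises to a double bond, and in the same step C3-C5 drops to a single bond and C1-C8 drops to a single bond.

Now read the reactant, `Clc1ccccc1[CH:7]1[CH:3]=[CH:5][CH:1]=[CH:8]1`, atom by atom with me. You have a five-membered ring of carbons: C7, C3, C5, C1 and C8, with C8 bonded back to C7. Which carbon carries the hydrogen that moves? C7, and C7 also carries the chlorophenyl group, so it is the one ring atom with four single bonds. C3-C5 and C1-C8 are the two double bonds of the reactant, and C5-C1 is the single bond between them.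

Where does H7 go? To C8, a direct neighbour of C7 in the ring, and you can read that from the labels alone. C8 carries one hydrogen in the reactant and two in the product, `Clc1ccccc1[C:7]1=[CH:3][CH:5]=[CH:1][CH2:8]1`. Walk around the product ring and you meet a double bond at C7-C3, a single bond at C3-C5, a double bond at C5-C1 and a single bond at C1-C8. Each of the two double bonds has moved one place around the ring.

What about the chlorophenyl group? It stays on C7, and the chlorine stays on the benzene carbon next to the point of attachment. In the product, C7 is a double-bonded carbon that holds that group and no hydrogen. No ring opens and no ring closes, so this is a hydrogen shift within one ring. How high is the barrier to that shift?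

No structure was relaxed in a solvent: each number there rests on single points at the gas-phase geometries and is set against the gas phase; energies are electronic, at B3LYP-D3(BJ)/def2-SVP, the barrier counted from the minimum at the reactant end of the path; 0.5 kcal/mol or less counts as about the same. The calculation finds a barrier of 23.2 kcal/mol in the gas phase. In acetonitrile the conductor-like model lowers the barrier by 0.4 kcal/mol and SMD lowers it by 0.7 kcal/mol: the first counts as about the same as in the gas phase. In toluene the conductor-like model lowers the barrier by 0.2 kcal/mol and SMD lowers it by 0.5 kcal/mol: both count as about the same as in the gas phase. Between the two solvents in the conductor-like model the barrier differs by 0.2 kcal/mol, which counts as about the same. The charges are IAO charges. The named atoms are the five ring carbons C7, C3, C5, C1 and C8 and the hydrogen H7; at them H7-C8 forms, H7-C7 breaks, C7-C3 and C5-C1 rise to double bonds, and C3-C5 and C1-C8 drop to single bonds. The named atoms bear 0.20 e more charge, whatever its sign, at the transition state than at the reactant end of the path. In every 100 steps computed alike whose named atoms bear over 0.10 e more charge, signs aside, at the transition state, acetonitrile in the conductor-like model lowers the barrier in 71, raises it in 9 and leaves it about the same in 20: this step belongs to the 20 with about the same barrier; in SMD acetonitrile lowers this step's barrier.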